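Let us look at what we have drawn: `C/[C:7](=[CH:4]/[C:2](c1cccnc1)=[O:9])[O:8][SiH3:1]>>C[C:7](/[CH:4]=[C:2](/c1cccnc1)[O:9][SiH3:1])=[O:8]`. On the left, the silyl group sits on O8, and O8 sits on C7, which also carries the methyl group. C7 is double-bonded to C4, C4 is joined to C2, and C2 carries the pyridyl ring and the carbonyl oxygen O9. On the right, the silyl group sits on O9. So O9-Si1 forms and O8-Si1 breaks. C7-O8 and C2-C4 each rise to a double bond, and O9-C2 and C4-C7 each drop to a single bond.

The step drawn here, read from left to right, is a 1,5-shift of a silyl group between the two oxygens of a silyl enol ether of a 1,3-dicarbonyl compound.

What should we expect from these structures? The forecaster pictured a cyclic transition state with silicon bonded to both oxygens at once. The forecaster reasoned that silicon would accept a fifth ligand readily. It expected a barrier below what a carbon analogue would need. It expected a real cost all the same, because the silicon would have to stretch one bond while only partly forming the other. For the two ends of the step, the forecaster reasoned that a pyridyl ring would gain from conjugation with a carbon-carbon double bond bearing an oxygen. The forecaster judged that a methyl ketone would be a slightly better carbonyl than the aryl ketone. It concluded that the product should lie slightly below the reactant.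

Now we want energies. The level is ωB97M-V/def2-TZVP//B3LYP-D3(BJ)/def2-SVP in the gas phase and the energies are given in electronic energy, unless something else is named; a barrier is counted from the reactant at its lowest located minimum. The silyl shift has a barrier in electronic energy above the reactant at its lowest located minimum at ωB97M-V/def2-TZVP//B3LYP-D3(BJ)/def2-SVP in the gas phase that comes to 4.7 kcal/mol. The blind forecast of 22.0 kcal/mol for the barrier in electronic energy above the reactant at its lowest located minimum at ωB97M-V/def2-TZVP//B3LYP-D3(BJ)/def2-SVP in the gas phase was 17.3 kcal/mol too high.

Where do we start the count? The path has its own starting point, and there we have a barrier in electronic energy above the minimum at the reactant end of the path at ωB97M-V/def2-TZVP//B3LYP-D3(BJ)/def2-SVP in the gas phase that comes to 4.7 kcal/mol.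

Next we keep the geometries and change the method. With the saddle point and the minima on both sides kept as optimised at B3LYP-D3(BJ)/def2-SVP, the barrier in electronic energy above the reactant at its lowest located minimum in the gas phase comes to 4.6 kcal/mol at B3LYP-D3(BJ)/def2-SVP, 4.8 kcal/mol at B3LYP-D3(BJ)/def2-TZVP, 6.1 kcal/mol at M06-2X/6-311+G(d,p) and 4.7 kcal/mol at ωB97M-V/def2-TZVP. Take the shifts one at a time. Going from B3LYP-D3(BJ)/def2-SVP to B3LYP-D3(BJ)/def2-TZVP//B3LYP-D3(BJ)/def2-SVP, in electronic energy in the gas phase, moves the barrier, counted from the reactant at its lowest located minimum, by 0.2 kcal/mol, which counts as about the same. And then going from B3LYP-D3(BJ)/def2-SVP to M06-2X/6-311+G(d,p)//B3LYP-D3(BJ)/def2-SVP, in electronic energy in the gas phase, raises the barrier, counted from the reactant at its lowest located minimum, by 1.5 kcal/mol.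

Last we place a continuum around the molecule, starting with one solvent and two models. Going from the gas phase to a conductor-like polarizable continuum model of acetonitrile at B3LYP-D3(BJ)/def2-SVP, in electronic energy, lowers the barrier, counted from the reactant at its lowest located minimum, by 1.3 kcal/mol. Beside it, going from the gas phase to the SMD (solvation model based on density) continuum model of acetonitrile at B3LYP-D3(BJ)/def2-SVP, in electronic energy, lowers the barrier, counted from the reactant at its lowest located minimum, by 1.5 kcal/mol. Then comes the other solvent. Going from the gas phase to a conductor-like polarizable continuum model of toluene at B3LYP-D3(BJ)/def2-SVP, in electronic energy, moves the barrier, counted from the reactant at its lowest located minimum, by 0.7 kcal/mol, which counts as about the same. Beside it, going from the gas phase to the SMD (solvation model based on density) continuum model of toluene at B3LYP-D3(BJ)/def2-SVP, in electronic energy, moves the barrier, counted from the reactant at its lowest located minimum, by 0.7 kcal/mol, which counts as about the same.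

Where does the step lead? The step closes with a reaction energy of 0.5 kcal/mol in electronic energy between the minima at the two ends of the path at B3LYP-D3(BJ)/def2-SVP in the gas phase. We also have a reaction energy of 0.4 kcal/mol in electronic energy between the minima at the two ends of the path at ωB97M-V/def2-TZVP//B3LYP-D3(BJ)/def2-SVP in the gas phase. We then note a reaction energy of 0.4 kcal/mol in electronic energy between the separate, relaxed molecules of the two sides at ωB97M-V/def2-TZVP//B3LYP-D3(BJ)/def2-SVP in the gas phase. The blind forecast of -1.5 kcal/mol for the reaction energy in electronic energy between the separate, relaxed molecules of the two sides at ωB97M-V/def2-TZVP//B3LYP-D3(BJ)/def2-SVP in the gas phase was 1.9 kcal/mol too low, which counts as a hit.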